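Let us start with the bonds we have to make and break, and with the drawing that carries their labels: `C1COC([CH2:9][OH:1])O1.C1C[C:4](=[O:3])C1>>C1COC([CH:9]=[O:1])O1.C1C[CH:4]([OH:3])C1`. On the left, C9 bears the hydroxyl group O1-H1 and the hydrogen H9, and C9 is attached to a five-membered ring with two oxygens in it. Also on the left, C4 is the carbonyl carbon of a four-membered ring, doubly bonded to O3. Two bonds break, H9-C9 and O1-H1. Two bonds form, H9-C4 and H1-O3. In the same step C9-O1 rises to a double bond and C4-O3 drops to a single bond.

As drawn, from left to right, this step is an uncatalysed transfer of two hydrogens from an alcohol to a carbonyl group.

H9 has to pass from C9 to C4, and H1 from O1 to O3. We look for the saddle point of that transfer, and we optimise it and the minima on both sides at B3LYP-D3(BJ)/def2-SVP. Every other level we use is a single point on those geometries. Two things are open on our board. How high is this saddle point above the two molecules apart? And how far does that number differ from one level to the next?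

Let us fix our convention: unless something else is named, barriers are counted from the separated molecules and given in electronic energy, in the gas phase, at B3LYP-D3(BJ)/def2-SVP.

We take the differences ahead of the barriers, keeping the geometries and changing the level, one basis set and then the other. From B3LYP-D3(BJ)/def2-SVP to M06-2X/6-31G(d)//B3LYP-D3(BJ)/def2-SVP the barrier, counted from the separated molecules, rises by 7.1 kcal/mol; both barriers are in electronic energy in the gas phase. Now the other basis set: from B3LYP-D3(BJ)/def2-SVP to M06-2X/6-311+G(d,p)//B3LYP-D3(BJ)/def2-SVP the barrier, counted from the separated molecules, rises by 8.2 kcal/mol; both barriers are in electronic energy in the gas phase.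

What are the barriers themselves, in the same order? The two shifts start from a barrier of 24.6 kcal/mol above the separated molecules, in electronic energy at B3LYP-D3(BJ)/def2-SVP in the gas phase. The first single point comes to a barrier of 31.7 kcal/mol above the separated molecules, in electronic energy at M06-2X/6-31G(d)//B3LYP-D3(BJ)/def2-SVP in the gas phase. The second single point comes to a barrier of 32.8 kcal/mol above the separated molecules, in electronic energy at M06-2X/6-311+G(d,p)//B3LYP-D3(BJ)/def2-SVP in the gas phase.

We have one more question on the board: what separates the two sides of the drawing once the molecules stand apart? The calculation puts it at an 11.1 kcal/mol reaction energy between the separate, relaxed molecules of the two sides, in electronic energy at B3LYP-D3(BJ)/def2-SVP in the gas phase. The first single point has a 10.9 kcal/mol reaction energy between the separate, relaxed molecules of the two sides, in electronic energy at M06-2X/6-31G(d)//B3LYP-D3(BJ)/def2-SVP in the gas phase. The second single point has a 10.4 kcal/mol reaction energy between the separate, relaxed molecules of the two sides, in electronic energy at M06-2X/6-311+G(d,p)//B3LYP-D3(BJ)/def2-SVP in the gas phase.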